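I have this step, `C[BH-:3](C)[O+:7]=[CH:1]Cc1cccc(C(F)(F)F)c1>>C[B:3](C)[O:7][CH2:1]Cc1cccc(C(F)(F)F)c1`, and I can't see what happens in it: which bonds change, and how high is the barrier?

Take it slowly, beginning with the bonds that have to be made and broken. One bond has to be made, H3-C1, and one has to be broken, B3-H3. The one atom that travels is H3: it starts on B3 and ends on C1.

Now read the left side of the arrow atom by atom. B3 carries two methyl groups, H3 and O7, which makes four bonds in all, and the formal minus charge is drawn on it. O7 is joined to B3, bears a double bond to C1, and has the formal plus charge drawn on it. C1 holds one hydrogen of its own and a methylene group. That methylene group is attached to a benzene ring, and the ring carries a trifluoromethyl group in the meta position.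

Then read the right side in the same way. B3 now has three bonds, to its two methyl groups and to O7, and the formal charges are gone. O7 has two bonds, one to B3 and one to C1. C1 carries the former H3 beside its own hydrogen, so it has become a methylene carbon. C1-O7 drops to a single bond in the same step. B3 and O7 stay joined on both sides as drawn. The aromatic ring and the trifluoromethyl group bear no labels, and none of their bonds change. Notice also that B3 and C1 are both bound to O7 on the left side, and H3 moves between those two neighbours of O7.

Energies are electronic, at B3LYP-D3(BJ)/def2-SVP; the barrier is counted from the minimum at the reactant end of the path; each number in a solvent rests on single points at the gas-phase geometries and is set against the gas phase; 0.5 kcal/mol or less counts as about the same. The calculation gives a barrier of 10.6 kcal/mol in the gas phase for this step. C1 keeps its methylene group on both sides of the arrow. In acetonitrile the conductor-like model raises the barrier by 1.4 kcal/mol and SMD raises it by 1.7 kcal/mol. In toluene the conductor-like model raises the barrier by 0.7 kcal/mol and SMD raises it by 0.6 kcal/mol. Acetonitrile leaves the barrier 0.7 kcal/mol above where toluene leaves it, both in the conductor-like model. The two methyl groups stay on B3 from the left side of the arrow to the right. Charges are IAO charges. The named atoms are the boron B3, the oxygen O7, the carbon C1 and the hydrogen H3; at them B3-H3 breaks, H3-C1 forms and C1-O7 drops to a single bond. At the transition state the named atoms bear 0.24 e more charge, signs aside, than at the reactant end of the path. Of every 100 steps computed alike whose named atoms bear over 0.10 e more charge, signs aside, at the transition state, acetonitrile in the conductor-like model lowers the barrier in 62, leaves it about the same in 21 and raises it in 17: this step is one of the 17 with the higher barrier; in SMD acetonitrile raises this step's barrier.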